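Two molecules, so I start with what sits where. The reaction as drawn is `C1CC1[N+:6](=[CH2:1])[O-:7].FC(F)(F)C[C:2]#[CH:9]>>FC(F)(F)C[C:2]1=[CH:9][O:7][N:6](C2CC2)[CH2:1]1`. I take the nitrone. N6 carries the formal positive charge and a cyclopropyl ring. N6 is double-bonded to C1, a methylene end, and singly bonded to O7, which carries the formal negative charge. Now the alkyne. C2 and C9 share a triple bond. C9 is the terminal carbon and bears one hydrogen. C2 bears a methylene group, and that methylene carries the trifluoromethyl group.

As drawn, from left to right, this step is a 1,3-dipolar cycloaddition of a nitrone to an alkyne.

Now the bonds. In the product C1 is joined to C2, the carbon with the side chain. O7 is joined to C9, the carbon with the hydrogen. So two bonds form: C1-C2 and O7-C9. The product is a five-membered ring: C2, C9, O7, N6 and C1 in turn. N6 keeps the cyclopropyl ring and stands between O7 and C1. C1-N6 drops to a single bond. C2-C9 is triple in the alkyne and double in the product.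

Before any number I fix the convention. Unless something else is named, an energy here is an electronic energy at B3LYP-D3(BJ)/def2-SVP in the gas phase and a barrier is counted from the complex of the two partners. The charges are IAO charges and the bond orders are of Wiberg's kind, in the IAO basis.

I watch C1-C2 and O7-C9. At 25% of the stretch of the path in which the bonds change, the electronic energy at B3LYP-D3(BJ)/def2-SVP in the gas phase is 14.0 kcal/mol above the complex of the two partners, with C1-C2 at 2.39 Å (bond order 0.17), O7-C9 at 2.25 Å (0.18).

Where does the transition state lie? The transition state lies at 42% of the stretch of the path in which the bonds change.

How high does it stand? The calculation gives a barrier of 16.8 kcal/mol above the complex of the two partners, in electronic energy at B3LYP-D3(BJ)/def2-SVP in the gas phase. Beside it stands a barrier of 20.1 kcal/mol above the complex of the two partners, in electronic energy at ωB97M-V/def2-TZVP//B3LYP-D3(BJ)/def2-SVP in the gas phase.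

How far have the bond changes come at the transition state? Judged by how far the bond changes have come at the transition state, 33% on average (under 40% early, over 60% late), the transition state is early; the per cent of the stretch says where it lies on the way, which is another measure. Along the path the bonds change in one stage.

I return to C1-C2 and O7-C9. At 100% of the stretch of the path in which the bonds change, the electronic energy at B3LYP-D3(BJ)/def2-SVP in the gas phase is 31.0 kcal/mol below the complex of the two partners, with C1-C2 at 1.55 Å (bond order 0.96), O7-C9 at 1.44 Å (1.01). From the point at 100% of that stretch the energy has 9.3 kcal/mol yet to fall to the minimum at the product end of the path. The step carries a reaction energy of -40.3 kcal/mol between the minima at the two ends of the path, in electronic energy at B3LYP-D3(BJ)/def2-SVP in the gas phase.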